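`[CH3:6][C@H:9]1[N:7]([CH2:8][CH2:5][N:1]([CH2:2]1)[C@@H:4](C(=O)N1CCCC1)C)[S:3](=O)(c1ccc(C(C)(C)C)cc1)=O`

The same atoms hang on the same ring on both sides of this step: the sulfonyl group stays on N7, the methyl C6 stays on C9, and the amide-bearing carbon C4 stays on N1, with the stereocentres at C4 and C9 as drawn. You asked what it costs this ring to leave its chair, so look at the molecule.

`[CH3:6][C@H:9]1[N:7]([CH2:8][CH2:5][N:1]([CH2:2]1)[C@@H:4](C(=O)N1CCCC1)C)[S:3](=O)(c1ccc(C(C)(C)C)cc1)=O`

The moving part is the ring C5-C8-N7-C9-C2-N1, with N1 bonded back to C5. The benzene ring with its tert-butyl group hangs on S3, and the pyrrolidine amide hangs on C4, both outside the moving ring.

No bond forms or breaks: this is a piperazine ring leaving its chair. The answer to your question comes in two stages, a forecast from the drawing and then a calculation. Both energies and geometries were taken from a neural network potential named OrbMol v2.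

The forecaster, given only the drawing and the motion, took the ring for a cyclohexane-type chair with softer torsions, reasoning that bonds to nitrogen carried less eclipsing penalty than carbon-carbon bonds and that the sulfonyl group had already flattened N7. That put both the barrier and the twist-boat slightly below the all-carbon values. It then judged that the start was no strain-free chair, with the near-planar N7 pressing the sulfonyl group against the methyl C6 on the neighbouring ring atom. Twisting about N7-C9, it reasoned, could ease that contact and pay back a little of the ring distortion in the twist-boat, and perhaps in the transition region too. At N1 it pictured a pyramidal amine whose branched side chain through C4 stayed pseudo-equatorial by small inversion or rotation, avoiding flagpole contacts, though it charged a modest penalty for C4 coming near the ring hydrogens on C8 or C9 and a little for lost lone-pair alignment at N1. The aryl sulfonyl and pyrrolidine amide groups it set aside as remote passengers, and on these grounds it wrote down its estimates for the barrier and for the twist-boat above the start.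

Now for the calculation. The potential was trained to match ωB97M-V in def2-TZVPD. Take the starting form first, and read the three substituents on the ring. In the chair, S3 on N7 is equatorial, C6 on C9 is equatorial and C4 on N1 is equatorial. The ring begins as a chair and ends as a twist-boat. Follow N7, the ring atom that carries the sulfonyl group, along the path. The sum of the three bond angles at N7 is about 340° in the chair, 355° at the saddle and about 355° in the twist-boat. Now read the ring as a whole. The total pucker of the ring reads 0.60 Å at the saddle, against 0.58 Å in the chair and 0.74 Å in the twist-boat. Those are the shapes, and the energies come next.

Barriers count from the starting form, in gas-phase electronic energy. The path climbs over a barrier of 2.6 kcal/mol. The path was followed from one initial conformer. The guess of 9.5 kcal/mol for the barrier ended up 6.9 kcal/mol too high. The step ends 2.6 kcal/mol below its start, and the same profile gives 5.2 kcal/mol for the reverse step. On end minus start the forecaster said 4.5 kcal/mol, which is 7.1 kcal/mol too high. The inverted chair lies beyond this step and was not computed.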